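Here is what we have on the board today: `COC(=O)C[N+:5](=[CH2:9])[O-:3].FC(F)(F)[CH:1]=[CH2:6]>>COC(=O)C[N:5]1[CH2:9][CH2:6][C@H:1](C(F)(F)F)[O:3]1`. Two bonds have to be made, C9-C6 and O3-C1, and nothing in the drawing breaks outright. C9-N5 drops to a single bond, and C6-C1 drops to a single bond, whereas N5-O3 is drawn as a single bond on both sides.

Let us read the left side slowly. The nitrone has a formal positive charge on N5 and a formal negative charge on O3, and N5 also holds the arm with the ester group, which takes no part in the drawn bond changes. C9 is the methylene end of the carbon-nitrogen double bond. In the alkene, C1 holds the trifluoromethyl group and C6 is the methylene end.

Now the right side. C9 is joined to C6, O3 is joined to C1, and N5 stays bonded to both C9 and O3, so a ring closes. That ring has five members in the drawn product, with the ester arm and the trifluoromethyl group outside it, and the formal charges are gone.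

The step drawn here, read from left to right, is a 1,3-dipolar cycloaddition of a nitrone to an alkene. The transition state on our path is endo, and the reacting atoms form a ring of five atoms there. The path has a single stage.

We need a common footing for the figures on this board. Here the level is B3LYP-D3(BJ)/def2-SVP in the gas phase, energies are told in electronic energy and a barrier is measured from the complex of the two partners, save where something else is named. Also, by bond order is meant the Wiberg bond order in the IAO basis.

Let us look at C9-C6 and O3-C1 along the stretch: once 1% of the stretch of the path in which the bonds change lies behind, the electronic energy at B3LYP-D3(BJ)/def2-SVP in the gas phase has come to 2.1 kcal/mol above the complex of the two partners; C9-C6 measures 2.72 Å (bond order 0.07), O3-C1 measures 2.53 Å (0.07).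

Where on this stretch does the transition state lie? The transition state is reached at 46% of the stretch of the path in which the bonds change.

How high does the path climb there? The calculation gives a barrier that comes to 9.5 kcal/mol above the complex of the two partners, in electronic energy at B3LYP-D3(BJ)/def2-SVP in the gas phase. Beside it stands a barrier that comes to 13.1 kcal/mol above the complex of the two partners, in electronic energy at ωB97M-V/def2-TZVP//B3LYP-D3(BJ)/def2-SVP in the gas phase.

Is this transition state early or late? Judged by how far the bond changes have come at the transition state, 36% on average (under 40% early, over 60% late), the transition state is early; the per cent of the stretch says where it lies on the way, which is another measure.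

Then we turn to C9-C6 and O3-C1 once more: once 74% of the stretch of the path in which the bonds change lies behind, the electronic energy at B3LYP-D3(BJ)/def2-SVP in the gas phase has come to 2.6 kcal/mol below the complex of the two partners; C9-C6 measures 1.73 Å (bond order 0.84), O3-C1 measures 1.90 Å (0.64).

The point at 74% of that stretch is not the path's end: its energy stands 26.4 kcal/mol above the minimum at the product end of the path. For the whole step the calculation has a reaction energy that comes to -29.0 kcal/mol between the minima at the two ends of the path, in electronic energy at B3LYP-D3(BJ)/def2-SVP in the gas phase.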